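Start with the bonds, class. In `F[C:6]([CH:4]=[CH2:9])=[CH2:5].C/[CH:7]=[CH:3]/C=O>>C[C@H:7]1[CH2:5][C:6](F)=[CH:4][CH2:9][C@@H:3]1C=O` two new bonds have to be made: C9-C3 forms and C5-C7 forms. Inside the diene `[CH2:9]=[CH:4][C:6](=[CH2:5])F`, C9-C4 drops to a single bond and C6-C5 drops to a single bond, while C4-C6 rises to a double bond. In `C/[CH:7]=[CH:3]/C=O`, C3-C7 drops to a single bond. The product `C[C@H:7]1[CH2:5][C:6](F)=[CH:4][CH2:9][C@@H:3]1C=O` is a six-membered ring with the fluorine still on C6, the methyl group on C7 and the aldehyde group on C3. At the saddle point the reacting atoms form a ring of six atoms, the diene is s-cis and the approach is exo.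

Now, how high is the barrier? And what do you mean when you say the barrier? You need a convention before any number, and here it is: what follows is electronic energy at ωB97M-V/def2-TZVP on geometries from B3LYP-D3(BJ)/def2-SVP in the gas phase wherever nothing else is named, with each barrier counted from the separated molecules. With that fixed, the calculation finds a 19.4 kcal/mol barrier in electronic energy above the separated molecules at ωB97M-V/def2-TZVP//B3LYP-D3(BJ)/def2-SVP in the gas phase.

What happens when you change the kind of energy? With the zero-point term you have a 21.2 kcal/mol barrier in electronic energy with zero-point energy above the separated molecules at ωB97M-V/def2-TZVP//B3LYP-D3(BJ)/def2-SVP in the gas phase. The next kind is enthalpy, with a 20.3 kcal/mol barrier in enthalpy above the separated molecules at ωB97M-V/def2-TZVP//B3LYP-D3(BJ)/def2-SVP in the gas phase. The free energy of activation is the free energy of the saddle point minus that of the starting molecules, thermal and entropic terms included. Computed that way, you get a 34.4 kcal/mol barrier in free energy (harmonic, 1 atm) above the separated molecules at ωB97M-V/def2-TZVP//B3LYP-D3(BJ)/def2-SVP in the gas phase. As a shift, going from electronic energy to free energy (harmonic, 1 atm) at B3LYP-D3(BJ)/def2-SVP in the gas phase raises the barrier, counted from the separated molecules, by 15.0 kcal/mol. Treat the low modes differently and you read a 34.7 kcal/mol barrier in free energy (low modes after Grimme, 1 atm) above the separated molecules at ωB97M-V/def2-TZVP//B3LYP-D3(BJ)/def2-SVP in the gas phase. Change the standard state and the same saddle point has a 32.5 kcal/mol barrier in free energy (harmonic, 1 M) above the separated molecules at ωB97M-V/def2-TZVP//B3LYP-D3(BJ)/def2-SVP in the gas phase.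

Does the method matter on fixed geometries? Look: on the geometries optimised at B3LYP-D3(BJ)/def2-SVP, the saddle point's and those of the minima on both sides, the barrier in electronic energy above the separated molecules in the gas phase comes to 12.3 kcal/mol at B3LYP-D3(BJ)/def2-SVP, 18.3 kcal/mol at M06-2X/def2-TZVP, 10.4 kcal/mol at PBE0-D3(BJ)/def2-SVP, 15.8 kcal/mol at ωB97X-D/def2-SVP and 19.4 kcal/mol at ωB97M-V/def2-TZVP. Against the geometry's own method, set against B3LYP-D3(BJ)/def2-SVP, M06-2X/def2-TZVP//B3LYP-D3(BJ)/def2-SVP raises the barrier, counted from the separated molecules, by 6.0 kcal/mol, both in electronic energy in the gas phase. Then, set against B3LYP-D3(BJ)/def2-SVP, PBE0-D3(BJ)/def2-SVP//B3LYP-D3(BJ)/def2-SVP lowers the barrier, counted from the separated molecules, by 1.9 kcal/mol, both in electronic energy in the gas phase. Also, set against B3LYP-D3(BJ)/def2-SVP, ωB97X-D/def2-SVP//B3LYP-D3(BJ)/def2-SVP raises the barrier, counted from the separated molecules, by 3.5 kcal/mol, both in electronic energy in the gas phase.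

And the medium? For one continuum, going from the gas phase to a conductor-like polarizable continuum model of toluene at B3LYP-D3(BJ)/def2-SVP, in electronic energy, moves the barrier, counted from the separated molecules, by 0.7 kcal/mol, which counts as about the same. For the other, going from the gas phase to a conductor-like polarizable continuum model of acetonitrile at B3LYP-D3(BJ)/def2-SVP, in electronic energy, raises the barrier, counted from the separated molecules, by 1.4 kcal/mol.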